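Question: for the endo cycloaddition of `[CH2:8]=[C:2]([CH:3]=[O:1])CC` with `[CH:9]1=[CH:6]OCC1` to give `CCC1=CO[C@H]2OCC[C@H]2C1`, follow the bonds along the reaction path and state where the transition state lies, in which order the new bonds appear and how high the barrier is.

The reacting atoms form a ring of six: O1, C3, C2, C8, C9 and C6. Four of them come from the aldehyde, written with labels as `CC[C:2](=[CH2:8])[CH:3]=[O:1]`. There O1 is doubly bonded to C3, C3 is singly bonded to C2, and C2 carries both the ethyl group and the terminal methylene C8. The other two atoms, C9 and C6, are the double bond of the five-membered cyclic ether `C1C[CH:9]=[CH:6]O1`, in which C6 is attached to the ring oxygen. The product with labels is `CC[C:2]1=[CH:3][O:1][C@H:6]2OCC[C@H:9]2[CH2:8]1`.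

Reading reactants against product gives the list of changes. Two bonds form: C8-C9 forms between carbons, and O1-C6 forms between the carbonyl oxygen and the carbon next to the ether oxygen. Inside the aldehyde, C8-C2 drops to a single bond, C2-C3 rises to a double bond, and C3-O1 drops to a single bond. In the ether, C9-C6 drops to a single bond. The product is bicyclic, and C6 in it bears two oxygen atoms.

Three things are open. Do the two new bonds appear side by side or one after the other? Where on the path is the top of the energy profile? How high is it?

Two conventions are needed to go on. For the bonds, charges are IAO charges and bond orders are Wiberg bond orders in the IAO basis. For the energies, what follows is electronic energy at B3LYP-D3(BJ)/def2-SVP in the gas phase wherever nothing else is named, with each barrier counted from the complex of the two partners.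

The position of the top comes from the computed path: the transition state lies at 38% of the stretch of the path in which the bonds change. The climb to that top is a 17.7 kcal/mol barrier in electronic energy above the complex of the two partners at B3LYP-D3(BJ)/def2-SVP in the gas phase. A single-point energy on the same geometries yields a 23.1 kcal/mol barrier in electronic energy above the complex of the two partners at ωB97M-V/def2-TZVP//B3LYP-D3(BJ)/def2-SVP in the gas phase.

Past the top, the thing to look at is the pair of new contacts, the carbon-carbon one at the methylene end and the oxygen-carbon one at the carbonyl end, each with its length and bond order. The calculation finds that 51% into the stretch of the path in which the bonds change, the electronic energy at B3LYP-D3(BJ)/def2-SVP in the gas phase stands at 14.5 kcal/mol above the complex of the two partners; C8-C9 is 1.79 Å long (bond order 0.74), O1-C6 is 2.30 Å long (0.29).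

What is the sequence of the two contacts over the whole path? In the calculation, along the path C8-C9 changes before O1-C6.

What remains is the product end of the stretch, where the six-membered ring of the product is to be inspected for the same two bonds and for the energy relative to the starting complex. At this end, 98% into the stretch of the path in which the bonds change, the electronic energy at B3LYP-D3(BJ)/def2-SVP in the gas phase stands at 14.8 kcal/mol below the complex of the two partners; C8-C9 is 1.55 Å long (bond order 0.98), O1-C6 is 1.61 Å long (0.80).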